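`COC(=O)[C:9]1=[C:3](Oc2ccccc2)[CH2:1][S:7](=O)(=O)[CH2:4]1`

Notes to self on this five-membered ring. C3 carries a phenoxy group, C9 carries a methyl ester group, and C3 and C9 are joined by the ring double bond. C1 and C4 are methylene carbons, each bonded to S7, and S7 carries two oxygens. The ring as drawn has five atoms. The step as drawn: `COC(=O)[C:9]1=[C:3](Oc2ccccc2)[CH2:1][S:7](=O)(=O)[CH2:4]1>>COC(=O)[C:9]([C:3](Oc1ccccc1)=[CH2:1])=[CH2:4].O=[S:7]=O`.

The step drawn here, read from left to right, is a cheletropic loss of sulfur dioxide from a 3-sulfolene to a diene.

C1-S7 and C4-S7 break, C1-C3 and C9-C4 rise to double bonds, and C3-C9 drops to a single bond.

The forecaster reasoned that the step should run through a single transition state with no intermediate. It argued that the phenoxy group on C3 and the ester group on C9 should lower the barrier somewhat relative to the bare ring. The forecaster thought that the conjugated diene taking shape would help. The forecaster reasoned that the phenoxy oxygen would push electron density toward C1-S7 and weaken it, which is probably mistaken, since that oxygen donates through the ring double bond to C9, on the C4 side. On the forecaster's premise, C1-S7 should lead the motion, and C4-S7 should lag. The ring double bond should be largely retained at the transition state, and the new terminal double bonds should be only partly formed. That would put the transition state roughly midway between the two ends. The path should run as one continuous stage.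

Now the calculation. For everything below, barriers are counted from the minimum at the reactant end of the path; unless something else is named they are given in electronic energy, in the gas phase, at B3LYP-D3(BJ)/def2-SVP. The bond orders are of Wiberg's kind, in the IAO basis.

Look at S7 and its bonds to C1 and C4. 2% into the stretch of the path in which the bonds change, the electronic energy at B3LYP-D3(BJ)/def2-SVP in the gas phase stands at 3.8 kcal/mol above the minimum at the reactant end of the path; C1-S7 is 1.87 Å long (bond order 0.70), C4-S7 is 1.91 Å long (0.70).

Where does the transition state lie? The transition state lies at 53% of the stretch of the path in which the bonds change. Again S7, C1 and C4: 53% into the stretch of the path in which the bonds change, the electronic energy at B3LYP-D3(BJ)/def2-SVP in the gas phase stands at 19.0 kcal/mol above the minimum at the reactant end of the path; C1-S7 is 2.21 Å long (bond order 0.40), C4-S7 is 2.44 Å long (0.29). At 53% of that stretch the path is not yet at its end: the energy there lies 17.2 kcal/mol above the minimum at the product end of the path. The calculation puts the step at a 1.8 kcal/mol reaction energy in electronic energy between the minima at the two ends of the path at B3LYP-D3(BJ)/def2-SVP in the gas phase.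

How high is the climb? In the calculation it comes out as a 33.5 kcal/mol barrier in electronic energy above the minimum at the reactant end of the path at ωB97M-V/def2-TZVP//B3LYP-D3(BJ)/def2-SVP in the gas phase. The path's own figure is a 19.0 kcal/mol barrier in electronic energy above the minimum at the reactant end of the path at B3LYP-D3(BJ)/def2-SVP in the gas phase. The blind forecast of 32.0 kcal/mol for the barrier in electronic energy above the minimum at the reactant end of the path at B3LYP-D3(BJ)/def2-SVP in the gas phase came out 13.0 kcal/mol too high.

Do the two bonds to S7 change together or one after the other? C1-S7 is half changed at 53% of the stretch of the path in which the bonds change, and C4-S7 is half changed at 44% of that stretch. The blind forecast that C1-S7 would change before C4-S7 along the path has the numbers leaning against it: they put C4-S7 ahead, though not by enough on every measure for a firm call.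

For the place of the saddle point, the blind forecast that the transition state would be central holds: the two breaking bonds have made 56% of their change in bond order at the transition state, on average: by that measure (under 40% early, over 60% late) it is central; where it lies on the way, in per cent of the stretch, is another measure. The blind forecast that the path would run in one stage holds: along the path the bonds change in one stage. On the same geometries the more reliable ωB97M-V/def2-TZVP gives this step a reaction energy of +14.1 kcal/mol.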